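`[CuH:4]<-1<-2(<-[P](C(C)C)(C(C)C)CC[P:3]1(C(C)C)C(C)C)<-[CH:5](Cc1cc(c(OCc3cn(nn3)Cc3ccc(F)cc3)cc1)OC)=[CH2:2]2`

Both sides of the step keep the Cu4-P3 bond, the C5-C2 bond and the whole aryl ether tail on C5, which ends in a fluoroaryl group. Here is the step, as I'd sketch it in my notes: `[CuH:4]<-1<-2(<-[P](C(C)C)(C(C)C)CC[P:3]1(C(C)C)C(C)C)<-[CH:5](Cc1cc(c(OCc3cn(nn3)Cc3ccc(F)cc3)cc1)OC)=[CH2:2]2>>[Cu:4]<-1([C@H:5](Cc2cc(OC)c(OCc3nnn(Cc4ccc(cc4)F)c3)cc2)[CH3:2])<-[P](CC[P:3]1(C(C)C)C(C)C)(C(C)C)C(C)C`. What happens here is an insertion of an alkene into a copper-hydrogen bond that leaves copper on the inner carbon. Now, what sits on the metal? The ligands of Cu4 at the start include bis(diisopropylphosphino)ethane. Alongside that chelate, Cu4 holds the hydride H4 and grips the alkene side-on through C5 and C2, with C2 as the terminal carbon and C5 as the carbon that carries the tail. Which atoms move? As the drawing has it, C2-H4 forms, and Cu4-H4 and Cu4-C2 break. At the end, C5 is bonded to Cu4, and C2 has become a methyl carbon holding the former H4. Where does this sit in the bigger picture? This is a single step of the cycle, from a complex treated as already formed. Which way round does the alkene add? The direction of addition was set by the drawing and not chosen by the calculation, and the direction that puts Cu4 on C2 is not told here. Can the hydride go somewhere else on this molecule before it reaches the alkene? Whether the hydride would take another group of the molecule first was not examined. The origin of geometries and energies is a neural network potential, OrbMol v2; OrbMol v2 imitates ωB97M-V/def2-TZVPD, and a small network taught at this level on similar steps corrected geometries and energies alike. What spin state are we on? All three points were treated as singlets. Now for the shape along the path, starting with the hydrogen in transit. In the first minimum Cu4-H4 is 1.59 Å, at the transition state 1.61 Å. C2-H4 comes to 1.61 Å at the transition state. Next comes the metal's hold on the terminal carbon. In the first minimum Cu4-C2 is 2.17 Å, at the saddle point 2.09 Å. The alkene carbons get their own line in my notes. C5-C2 is 1.36 Å in the first minimum and 1.43 Å in the transition structure. On the phosphorus side, one entry is enough. Cu4-P3 is 2.25 Å at the transition state. No bond lengths are given for the end, as too few were checked. Energies last. The scale is gas-phase electronic energy, from the first minimum. The path crosses a saddle point 12.3 kcal/mol above the start. The path started from one starting conformer. Counted from the start, the final form is 10.5 kcal/mol lower. The electronic energies hold no zero-point energy, while a hydrogen moves in this step.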